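The forecaster thought of `COC(=O)C[N+:9](=[CH2:8])[O-:2].C/[CH:5]=[CH:4]/C(F)(F)F>>COC(=O)C[N:9]1[CH2:8][C@H:5](C)[C@@H:4](C(F)(F)F)[O:2]1` as the approach of a three-atom dipole, carried by C8, N9 and O2, to the carbon-carbon double bond of a trans-disubstituted alkene. As drawn, from left to right, this step is a 1,3-dipolar cycloaddition of a nitrone to an alkene. Partner A is `[CH2:8]=[N+:9]([O-:2])CC(=O)OC`, which bears O2, C8 and N9, and partner B is `C/[CH:5]=[CH:4]/C(F)(F)F`, which bears C4 and C5. As drawn, C8 is a methylene end doubly bonded to N9, O2 carries the formal negative charge and N9 the formal positive charge. The ester group stands one methylene group away from N9, C5 bears a methyl group and C4 bears a trifluoromethyl group. C8-C5 and O2-C4 form in this step, and the drawn product holds a five-membered ring of N9, C8, C5, C4 and O2. C8-N9 drops to a single bond, and C5-C4 drops to a single bond.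

The forecaster reasoned that the dipole would be rather electron-rich at carbon, probably a mistake since the electron-rich end of a nitrone is the oxygen, and that the alkene would be deactivated. A frontier interaction of moderate strength should come from that pairing. Substitution at both alkene carbons should also raise the barrier relative to a terminal alkene. The forecaster judged the carbon-oxygen bond to be the weaker of the two new bonds, and it expected that bond to form later. The O2-C4 distance at the saddle point should exceed the C8-C5 distance. The forecaster concluded that the transition state would be central.

Along the computed route, the path has a single stage. Attention turns to the carbon-carbon contact. The optimised saddle point has C8-C5 at 2.09 Å at the transition state. The forecast of 2.20 Å for C8-C5 is 0.11 Å longer than the calculated value and counts as a hit. The path then carries this bond to C8-C5 at 1.55 Å at the product end of the path. Next comes the carbon-oxygen contact, with O2-C4 at 2.14 Å at the transition state. The forecast of 2.32 Å for O2-C4 is 0.18 Å longer than the calculated value. The path then carries this bond to O2-C4 at 1.44 Å at the product end of the path.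

Lengths are one measure of the saddle point, and electron distribution is another. Charges are IAO charges and bond orders are Wiberg bond orders in the IAO basis, at B3LYP-D3(BJ)/def2-SVP. The new contacts show a C8-C5 bond order of 0.44 at the transition state and an O2-C4 bond order of 0.34. The bonds already present in the reacting unit show a C8-N9 bond order of 1.33, a C5-C4 bond order of 1.46 and an N9-O2 bond order of 1.22. In terms of progress, C8-C5 has made 45% of its change in bond order, and O2-C4 has made 35% of its change in bond order. The two forming bonds have made 40% of their change in bond order on average. The same structure has a synchronicity of 0.88 at the transition state. The blind forecast that the transition state would be central does not hold: this is an early transition state.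

Charges can be set side by side for each reacting atom. The methylene end starts from -0.26 e on C8 at the reactant end of the path and passes to -0.18 e on C8 at the transition state. The oxygen starts from -0.50 e on O2 at the reactant end of the path and passes to -0.42 e on O2 at the transition state. The methyl-bearing carbon starts from -0.09 e on C5 at the reactant end of the path and passes to -0.14 e on C5 at the transition state. The carbon bearing the trifluoromethyl group starts from -0.20 e on C4 at the reactant end of the path and passes to -0.15 e on C4 at the transition state. The partners as wholes carry a net charge of 0.02 e on partner A at the transition state and a net charge of -0.02 e on partner B at the transition state.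

The energies come next. The setting, unless another is named: electronic energy, ωB97M-V/def2-TZVP//B3LYP-D3(BJ)/def2-SVP, the gas phase, with a barrier measured from the separated molecules. Partner A has the HOMO of partner A at -6.3 eV at B3LYP-D3(BJ)/def2-SVP and the LUMO of partner A at -0.9 eV at B3LYP-D3(BJ)/def2-SVP. Partner B has the HOMO of partner B at -7.8 eV at B3LYP-D3(BJ)/def2-SVP and the LUMO of partner B at -0.5 eV at B3LYP-D3(BJ)/def2-SVP. Across the two molecules, the gap from the HOMO of partner A to the LUMO of partner B at B3LYP-D3(BJ)/def2-SVP, 5.7 eV, is smaller than the gap from the HOMO of partner B to the LUMO of partner A at B3LYP-D3(BJ)/def2-SVP, 6.9 eV. Reaching the saddle-point shape has a price on both sides: the electronic distortion energy of partner A at B3LYP-D3(BJ)/def2-SVP in the gas phase, 15.4 kcal/mol, is larger than that of partner B, 11.4 kcal/mol. The 15.4 kcal/mol of electronic energy to distort partner A, the 11.4 kcal/mol of electronic energy to distort partner B and the electronic interaction energy of -21.7 kcal/mol between them add up to the barrier of 5.1 kcal/mol in electronic energy above the separated molecules at B3LYP-D3(BJ)/def2-SVP in the gas phase. The step as a whole comes to a reaction energy of -36.9 kcal/mol at ωB97M-V/def2-TZVP//B3LYP-D3(BJ)/def2-SVP in the gas phase, in electronic energy, between the separate, relaxed molecules of the two sides.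

Continuum media can also be placed around the reacting pair. At B3LYP-D3(BJ)/def2-SVP, in electronic energy, the SMD (solvation model based on density) continuum model of toluene in place of the gas phase raises the barrier, counted from the separated molecules, by 2.2 kcal/mol. At B3LYP-D3(BJ)/def2-SVP, in electronic energy, the SMD (solvation model based on density) continuum model of acetonitrile in place of the gas phase raises the barrier, counted from the separated molecules, by 2.8 kcal/mol. The height of the barrier in the gas phase remains to be read across the methods. With the saddle point and the minima on both sides kept as optimised at B3LYP-D3(BJ)/def2-SVP, the barrier in electronic energy above the separated molecules in the gas phase comes to 5.1 kcal/mol at B3LYP-D3(BJ)/def2-SVP, 4.9 kcal/mol at B3LYP-D3(BJ)/6-31G(d), 6.8 kcal/mol at M06-2X/6-31G(d), 7.6 kcal/mol at ωB97X-D/def2-SVP and 12.4 kcal/mol at ωB97M-V/def2-TZVP. The blind forecast of 15.5 kcal/mol for the barrier in electronic energy above the separated molecules at ωB97M-V/def2-TZVP//B3LYP-D3(BJ)/def2-SVP in the gas phase lies 3.1 kcal/mol over the calculated value.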